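Right, the structures. On one side I have `C1C[N+:5]([O-:3])=[CH:9]C1`. It is a five-membered ring with N5 in it. N5 carries O3 and is double bonded to C9. N5 bears the formal plus charge and O3 the formal minus charge. C9 carries one hydrogen and a ring methylene, and the other neighbour of N5 is a ring methylene too. On the other side I have `C/[CH:1]=[CH:6]/C(F)(F)F`. C1 and C6 share the double bond. C1 carries a methyl group and C6 carries a trifluoromethyl group. Each of them also has one hydrogen. The drawing ends at `C[C@@H:1]1[C@H:9]2CCC[N:5]2[O:3][C@H:6]1C(F)(F)F`.

As drawn, from left to right, this step is a 1,3-dipolar cycloaddition of a nitrone to an alkene.

Now I read off the bonds. C9-C1 forms. O3-C6 forms. C9-N5 drops to a single bond. C1-C6 drops to a single bond. O3-N5 is drawn single on both sides. The formal charges are gone on the right. A new five-membered ring holds N5, O3, C6, C1 and C9, and it shares one bond with the old ring. Three stereocentres are drawn there: C1, C6 and C9. The path I follow is the exo one, with the methyl group as the reference. That settles the drawing.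

Energies and bond orders come next, and I fix their terms now. Here the level is B3LYP-D3(BJ)/def2-SVP in the gas phase, energies are told in electronic energy and a barrier is measured from the complex of the two partners, save where something else is named. Bond orders are Wiberg bond orders in the IAO basis.

I start with C9 and C1, then O3 and C6. In the calculation, once 3% of the stretch of the path in which the bonds change lies behind, the electronic energy at B3LYP-D3(BJ)/def2-SVP in the gas phase has come to 7.2 kcal/mol above the complex of the two partners; C9-C1 measures 2.72 Å (bond order 0.06), O3-C6 measures 2.59 Å (0.06).

Where does the transition state lie? The transition state is reached at 54% of the stretch of the path in which the bonds change.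

How far have the bond changes come there? Judged by how far the bond changes have come at the transition state, 42% on average (under 40% early, over 60% late), the transition state is central; the per cent of the stretch says where it lies on the way, which is another measure.

How high is the transition state? The computed climb is a barrier of 17.6 kcal/mol in electronic energy above the complex of the two partners at B3LYP-D3(BJ)/def2-SVP in the gas phase. Right beside it I set a barrier of 20.3 kcal/mol in electronic energy above the complex of the two partners at ωB97M-V/def2-TZVP//B3LYP-D3(BJ)/def2-SVP in the gas phase.

I commit to those figures and walk on. The path has a single stage.

I take up C9-C1 and O3-C6 once more. On the computed path, once 100% of the stretch of the path in which the bonds change lies behind, the electronic energy at B3LYP-D3(BJ)/def2-SVP in the gas phase has come to 8.5 kcal/mol below the complex of the two partners; C9-C1 measures 1.60 Å (bond order 0.93), O3-C6 measures 1.55 Å (0.88).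

The path goes on beyond the point at 100% of that stretch: the energy there is still 8.7 kcal/mol above the minimum at the product end of the path. The calculation gives a -17.2 kcal/mol reaction energy in electronic energy between the minima at the two ends of the path at B3LYP-D3(BJ)/def2-SVP in the gas phase.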